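Start with the drawing. The azide `CC[N:1]=[N+:7]=[N-:9]` has an ethyl group on N1, N7 in the middle and nothing on N9 at the open end. The alkene `C[C:4]([N+](=O)[O-])=[CH2:3]` has both a methyl group and a nitro group on C4, while C3 is a bare methylene end. Either end of the azide can meet either end of the double bond, which leaves two pairings. On the substituted carbon at substituted nitrogen path, N1-C4 forms and N9-C3 forms, giving `CC[N:1]1[N:7]=[N:9][CH2:3][C@@:4]1(C)[N+](=O)[O-]`. On the substituted carbon at terminal nitrogen path, N1-C3 forms and N9-C4 forms, giving `CC[N:1]1[CH2:3][C@:4](C)([N+](=O)[O-])[N:9]=[N:7]1`. Each product holds a five-membered ring of N1, N7, N9, C3 and C4. On both paths, C3-C4 drops to a single bond and N1-N7 drops to a single bond. The first product has the carbon with the methyl and nitro groups right next to the nitrogen with the ethyl group. The second product has C3 between those two atoms.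

From the structures alone, the forecaster reasoned that the nitro group would make the alkene strongly electron-poor and the azide the electron-rich partner. It mistook N9 for the nucleophilic end of the azide and N1 for the electrophilic end, when in an azide the substituted nitrogen is the nucleophilic end and the terminal nitrogen the electrophilic one. It thought that the nitro group on C4 would polarise the double bond and make C3 the electrophilic site, as in a conjugate addition. From its mistaken view of the azide, the forecaster argued that matching the two would put N9 on C3 and N1 on C4. To the forecaster, the other pairing would then be a mismatch, with N9 meeting a carbon wrongly thought to be made electron-rich by conjugation (the nitro group in fact withdraws electrons) and N1 meeting the electrophilic C3. It judged that the ethyl and methyl groups standing close together in the supposedly matched product would only trim that preference. The forecaster expected that the substituted carbon at substituted nitrogen path would have the lower barrier, and it guessed a definite gap between the two paths.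

On the energies, energies are given in electronic energy at ωB97M-V/def2-TZVP//B3LYP-D3(BJ)/def2-SVP in the gas phase, unless something else is named, and a barrier is counted from the separated molecules. The blind forecast that the substituted carbon at substituted nitrogen path would have the lower barrier does not hold: the barrier in electronic energy above the separated molecules at ωB97M-V/def2-TZVP//B3LYP-D3(BJ)/def2-SVP in the gas phase on the substituted carbon at substituted nitrogen path, 16.4 kcal/mol, is higher than that on the substituted carbon at terminal nitrogen path, 14.5 kcal/mol. On the size of the gap, the blind forecast of 2.5 kcal/mol for the gap by which the substituted carbon at substituted nitrogen path would lie below the other, both barriers taken in electronic energy above the separated molecules at ωB97M-V/def2-TZVP//B3LYP-D3(BJ)/def2-SVP in the gas phase, came out 4.4 kcal/mol too large. The calculation has it that the barrier in electronic energy above the separated molecules at ωB97M-V/def2-TZVP//B3LYP-D3(BJ)/def2-SVP in the gas phase of the substituted carbon at substituted nitrogen path lies 1.9 kcal/mol above that of the substituted carbon at terminal nitrogen path. The substituted carbon at terminal nitrogen path is favoured over the substituted carbon at substituted nitrogen path, of the paths computed.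

What does each saddle point look like? In both, the reacting atoms form a ring of five atoms. For the bonds and atoms that come next, the charges are IAO charges and the bond orders are of Wiberg's kind, in the IAO basis, at B3LYP-D3(BJ)/def2-SVP. On the position along the path, the transition state is early in both paths. Going through the saddle points in turn, N9-C3 at the transition state of the substituted carbon at substituted nitrogen path, 2.03 Å, is shorter than N1-C4, 2.15 Å. The same structure has C4 with a charge of 0.07 e at the transition state of the substituted carbon at substituted nitrogen path and C3 with a charge of -0.27 e. Turning to the other saddle point, N9-C4 at the transition state of the substituted carbon at terminal nitrogen path, 2.27 Å, is longer than N1-C3, 2.02 Å. Its structure has C4 with a charge of 0.02 e at the transition state of the substituted carbon at terminal nitrogen path and C3 with a charge of -0.23 e. On the azide nitrogens at the two ends, the two paths are about the same in the charge on N1 and the charge on N9, all at the transition state.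

What about the end of the step? For the two ring products, the reaction energy in electronic energy between the separate, relaxed molecules of the two sides at ωB97M-V/def2-TZVP//B3LYP-D3(BJ)/def2-SVP in the gas phase on the substituted carbon at terminal nitrogen path, -30.8 kcal/mol, and that on the substituted carbon at substituted nitrogen path, -31.7 kcal/mol, are about the same. Finally, the barrier in electronic energy above the separated molecules at B3LYP-D3(BJ)/def2-SVP in the gas phase on the substituted carbon at terminal nitrogen path, 8.9 kcal/mol, and that on the substituted carbon at substituted nitrogen path, 9.5 kcal/mol, are about the same.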